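Start with the groups on and next to the reacting atoms in the reaction as drawn: `CC(=O)O[C:2](=[CH2:5])[CH2:6][Se@@:4](C)=[O:1]>>CC(=O)O[C:2]([CH2:5][O:1][Se:4]C)=[CH2:6]`. The step drawn here, read from left to right, is a [2,3]-sigmatropic rearrangement of an allylic sulfoxide or selenoxide (the Mislow-Evans type).

What does the reactant `[CH2:5]=[C:2]([CH2:6][Se@@:4](C)=[O:1])OC(C)=O` hold? C2 is an alkene carbon that carries an acetoxy group through its ester oxygen, and its double bond runs to C5, a bare methylene end. C2 also bears C6, a methylene group, and C6 is bonded to Se4. Selenium carries three groups as drawn: C6, a methyl group and O1, the oxide oxygen, drawn with a double bond to it. Se4 is a stereocentre in the drawing, and you will find no ring anywhere in this molecule. The reacting atoms make up an open chain, C5, C2, C6, Se4 and O1.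

And the acetoxy group? You can read from the drawing that it stays attached to C2 through the same oxygen, and that none of its bonds stands among those that change. The same goes for the methyl group on Se4.

Which bonds change, then? One bond forms and one breaks: C5-O1 forms and C6-Se4 breaks. Three more change their order as drawn: C5-C2 drops to a single bond, C2-C6 rises to a double bond, and Se4-O1 drops to a single bond. At the saddle point, the reacting atoms form a ring of five atoms.

What is new in the product `[CH2:6]=[C:2]([CH2:5][O:1][Se:4]C)OC(C)=O`? O1 now bridges C5 and Se4, and C6 is the methylene end of the alkene.

Counted from the reactant at its lowest located minimum: electronic energies, gas phase, geometries from B3LYP-D3(BJ)/def2-SVP throughout. 11.7 kcal/mol at B3LYP-D3(BJ)/def2-SVP, 15.3 kcal/mol at B3LYP-D3(BJ)/def2-TZVP: this step's barrier moves by +3.6 kcal/mol between the two. Eight of ten of the 99 steps of its class computed alike show a move between +2.4 kcal/mol and +7.2 kcal/mol, with a median of +5.9 kcal/mol: this step lies inside that span. The barrier at B3LYP-D3(BJ)/def2-SVP with the class's median added came within 3.5 kcal/mol of the barrier at B3LYP-D3(BJ)/def2-TZVP in eight of ten or more of these steps: allow for as much on a next step of the class. This step's own sum, 17.6 kcal/mol, misses its barrier at B3LYP-D3(BJ)/def2-TZVP by 2.3 kcal/mol: within the allowance; without the median added the miss is 3.6 kcal/mol; this step is itself among the 99 steps counted.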